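Look first at what sits on the reacting atoms in `Fc1c(F)c(F)c([N:8]=[N+:2]=[N-:1])c(F)c1F.c1coc([C:5]#[CH:7])n1>>Fc1c(F)c(F)c(-[n:8]2[n:2][n:1][cH:7][c:5]2-c2ncco2)c(F)c1F`. The azide nitrogen N8 carries a pentafluorophenyl ring. Next to it stands N2, and beyond that comes the end nitrogen N1, which bears no substituent. On the other partner, C5 carries an oxazole ring, joined through the ring carbon that lies between oxygen and nitrogen, and C7 carries a single hydrogen. As drawn, from left to right, this step is a 1,3-dipolar cycloaddition of an azide to an alkyne. Which bonds must form? N8-C5 forms and N1-C7 forms. The drawn product holds a new five-membered ring, and you will find the two ring substituents on neighbouring atoms of it.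

What would you expect from these structures alone? The forecaster reasoned that the new bonds should form in one concerted event. It thought the fluorinated ring and the conjugating oxazole would pull the barrier down somewhat. The forecaster expected a downhill reaction because two pi bonds would give way to two new sigma bonds in a new ring.

So how high is the barrier? Fix the convention first: unless something else is named, barriers are counted from the separated molecules and given in electronic energy, in the gas phase, at ωB97M-V/def2-TZVP//B3LYP-D3(BJ)/def2-SVP. The calculation gives a 15.3 kcal/mol barrier at ωB97M-V/def2-TZVP//B3LYP-D3(BJ)/def2-SVP in the gas phase, in electronic energy, above the separated molecules. The blind forecast of 18.0 kcal/mol for the barrier in electronic energy above the separated molecules at ωB97M-V/def2-TZVP//B3LYP-D3(BJ)/def2-SVP in the gas phase lies 2.7 kcal/mol over the calculated value.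

What happens when you swap the kind of energy for the same saddle point? Take zero-point energy on board and you have a 16.0 kcal/mol barrier at ωB97M-V/def2-TZVP//B3LYP-D3(BJ)/def2-SVP in the gas phase, in electronic energy with zero-point energy, above the separated molecules. Enthalpy brings a 15.7 kcal/mol barrier at ωB97M-V/def2-TZVP//B3LYP-D3(BJ)/def2-SVP in the gas phase, in enthalpy, above the separated molecules. Then comes free energy, where you read a 28.9 kcal/mol barrier at ωB97M-V/def2-TZVP//B3LYP-D3(BJ)/def2-SVP in the gas phase, in free energy (harmonic, 1 atm), above the separated molecules.

And what is the treatment of low modes after Grimme? Each vibration's entropy is placed between that of a harmonic oscillator and that of a free rotor, the softer the vibration the closer to the rotor, while zero-point energy and enthalpy stay harmonic. With that treatment you find a 30.3 kcal/mol barrier at ωB97M-V/def2-TZVP//B3LYP-D3(BJ)/def2-SVP in the gas phase, in free energy (low modes after Grimme, 1 atm), above the separated molecules.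

Your last choice is the standard state. The harmonic treatment now gives you a 27.0 kcal/mol barrier at ωB97M-V/def2-TZVP//B3LYP-D3(BJ)/def2-SVP in the gas phase, in free energy (harmonic, 1 M), above the separated molecules. The low-mode treatment gives you a 28.4 kcal/mol barrier at ωB97M-V/def2-TZVP//B3LYP-D3(BJ)/def2-SVP in the gas phase, in free energy (low modes after Grimme, 1 M), above the separated molecules.

Where does the step lead? The path ends with a -66.1 kcal/mol reaction energy at ωB97M-V/def2-TZVP//B3LYP-D3(BJ)/def2-SVP in the gas phase, in electronic energy, between the minima at the two ends of the path. The calculation also has a -62.8 kcal/mol reaction energy at B3LYP-D3(BJ)/def2-SVP in the gas phase, in electronic energy, between the minima at the two ends of the path. The two sides show a -74.9 kcal/mol reaction energy at ωB97M-V/def2-TZVP//B3LYP-D3(BJ)/def2-SVP in the gas phase, in electronic energy, between the separate, relaxed molecules of the two sides. The blind forecast of -66.0 kcal/mol for the reaction energy in electronic energy between the separate, relaxed molecules of the two sides at ωB97M-V/def2-TZVP//B3LYP-D3(BJ)/def2-SVP in the gas phase lies 8.9 kcal/mol over the calculated value.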